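Look at the reactant `[CH2:7]=[CH:1]/[CH:9]=[CH:5]\[C:8](=[CH2:6])C(F)(F)F` and see what sits where. C8 carries the trifluoromethyl group and the methylene end C6. At the other end of the chain C1 carries the methylene end C7, and the C9-C5 double bond in the middle is drawn cis. What must happen to reach `FC(F)(F)[C:8]1=[CH:5][CH:9]=[CH:1][CH2:7][CH2:6]1`? C7-C6 forms, so a six-membered ring closes. C7-C1, C9-C5 and C8-C6 each drop to a single bond. C1-C9 and C5-C8 each rise to a double bond. The trifluoromethyl group stays on C8 throughout.

How would you estimate the energies from the drawing alone? A forecaster who saw only the structures reasoned from the unsubstituted triene. It reasoned that a new sigma bond would replace a pi bond, so the closure should release energy. The forecaster thought that the trifluoromethyl group would not act directly on the forming bond. The forecaster pictured its main effect as one of size, in contact with the hydrogen on C5 in the shape needed for closure. That contact should push the barrier somewhat above the parent's. In the forecaster's mistaken view the ring product would relieve that contact (in fact the C5-C8 double bond holds the trifluoromethyl group cis to the hydrogen on C5), and it reasoned that trading a terminal methylene for a ring alkene should make the closure release more energy than the parent's.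

Now you need a convention before any number: the level is ωB97M-V/def2-TZVP//B3LYP-D3(BJ)/def2-SVP in the gas phase and the energies are given in electronic energy, unless something else is named; a barrier is counted from the reactant at its lowest located minimum. For this closure the calculation finds a 25.5 kcal/mol barrier in electronic energy above the reactant at its lowest located minimum at ωB97M-V/def2-TZVP//B3LYP-D3(BJ)/def2-SVP in the gas phase. On that height, the blind forecast of 31.0 kcal/mol for the barrier in electronic energy above the reactant at its lowest located minimum at ωB97M-V/def2-TZVP//B3LYP-D3(BJ)/def2-SVP in the gas phase came out 5.5 kcal/mol too high. Across the whole step you get a reaction energy in electronic energy between the separate, relaxed molecules of the two sides at ωB97M-V/def2-TZVP//B3LYP-D3(BJ)/def2-SVP in the gas phase that comes to -25.9 kcal/mol. The blind forecast of -16.0 kcal/mol for the reaction energy in electronic energy between the separate, relaxed molecules of the two sides at ωB97M-V/def2-TZVP//B3LYP-D3(BJ)/def2-SVP in the gas phase came out 9.9 kcal/mol too high.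

What do you get when the geometries are kept and the level is changed? Side by side, the barrier in electronic energy above the reactant at its lowest located minimum in the gas phase, always with the saddle point and the minima on both sides as optimised at B3LYP-D3(BJ)/def2-SVP, comes to 24.0 kcal/mol at B3LYP-D3(BJ)/def2-SVP, 25.8 kcal/mol at B3LYP/6-31G(d), 25.9 kcal/mol at M06-2X/def2-TZVP, 24.9 kcal/mol at ωB97X-D/def2-SVP and 25.5 kcal/mol at ωB97M-V/def2-TZVP. Take the shifts one at a time: going from B3LYP-D3(BJ)/def2-SVP to B3LYP/6-31G(d)//B3LYP-D3(BJ)/def2-SVP, in electronic energy in the gas phase, raises the barrier, counted from the reactant at its lowest located minimum, by 1.8 kcal/mol. Next, going from B3LYP-D3(BJ)/def2-SVP to M06-2X/def2-TZVP//B3LYP-D3(BJ)/def2-SVP, in electronic energy in the gas phase, raises the barrier, counted from the reactant at its lowest located minimum, by 2.0 kcal/mol. For the third, going from B3LYP-D3(BJ)/def2-SVP to ωB97X-D/def2-SVP//B3LYP-D3(BJ)/def2-SVP, in electronic energy in the gas phase, moves the barrier, counted from the reactant at its lowest located minimum, by 1.0 kcal/mol, which counts as about the same.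

And the medium? For toluene, going from the gas phase to a conductor-like polarizable continuum model of toluene at B3LYP-D3(BJ)/def2-SVP, in electronic energy, moves the barrier, counted from the reactant at its lowest located minimum, by 0.2 kcal/mol, which counts as about the same. For acetonitrile, going from the gas phase to a conductor-like polarizable continuum model of acetonitrile at B3LYP-D3(BJ)/def2-SVP, in electronic energy, moves the barrier, counted from the reactant at its lowest located minimum, by 0.4 kcal/mol, which counts as about the same. With the other acetonitrile model, going from the gas phase to the SMD (solvation model based on density) continuum model of acetonitrile at B3LYP-D3(BJ)/def2-SVP, in electronic energy, lowers the barrier, counted from the reactant at its lowest located minimum, by 1.3 kcal/mol.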